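The bonds to be made and broken in `COc1ccccc1[C:4]1=[C:1](Cl)[CH2:3][C:6](=[O:8])[CH2:7]1>>COc1ccccc1[C:4]([C:1](Cl)=[CH2:3])=[CH2:7].[C-:6]#[O+:8]` can be read off the labels: C3-C6 and C7-C6 break, and no new bond forms between atoms that stood apart. The reactant `COc1ccccc1[C:4]1=[C:1](Cl)[CH2:3][C:6](=[O:8])[CH2:7]1` is a five-membered ring of C4, C1, C3, C6 and C7. C6 is the ketone carbon and carries O8, and the methylene carbons C3 and C7 flank it. C4 bears the ortho-methoxyphenyl group, C1 bears the chlorine, and C1 and C4 share the ring double bond. Both bonds that break end at C6, so C6 and O8 leave the ring as one fragment, carbon monoxide `[C-:6]#[O+:8]`. What remains is an open chain of four carbons, C3, C1, C4 and C7, and each end of that chain has lost a bond. The drawn bonds are then rearranged along the chain: C3-C1 rises to a double bond, C4-C7 rises to a double bond, and C1-C4 drops to a single bond. The product `[CH2:3]=[C:1](Cl)[C:4](=[CH2:7])c1ccccc1OC` is a diene with the chlorine on C1 and the aryl group on C4, and C3 and C7 are its two methylene ends. C6-O8 rises to a triple bond, and carbon monoxide is drawn with a formal negative charge on C6 and a formal positive charge on O8. The reactant and the diene carry no formal charge. The methoxy group, the aryl ring and the chlorine stand outside the list of bonds that change. Six bond changes therefore meet on the five ring atoms and O8. What the drawings leave open is the height of the saddle point on the way from the ring to the diene and carbon monoxide.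

Energies are electronic, at B3LYP-D3(BJ)/def2-SVP; the barrier is counted from the minimum at the reactant end of the path; each number in a solvent rests on single points at the gas-phase geometries and is set against the gas phase; 0.5 kcal/mol or less counts as about the same. For this loss of carbon monoxide the calculation gives a barrier of 55.2 kcal/mol in the gas phase. In the conductor-like model acetonitrile raises the barrier by 1.7 kcal/mol and toluene raises it by 1.0 kcal/mol. In SMD acetonitrile raises the barrier by 3.8 kcal/mol and toluene raises it by 3.3 kcal/mol. For toluene SMD leaves the barrier 2.3 kcal/mol above the conductor-like model's, the larger of the two gaps between the models. By charge is meant the IAO charge. The labelled atoms are, as drawn, the ring carbons C1, C3, C4, C6 and C7 and the ketone oxygen O8, and at them C3-C6 and C7-C6 break, C3-C1 and C4-C7 rise to double bonds, C6-O8 rises to a triple bond, and C1-C4 drops to a single bond. At the transition state the labelled atoms bear 0.42 e less charge, signs aside, than at the reactant end of the path. In every 100 steps computed alike whose labelled atoms bear over 0.10 e less charge, signs aside, at the transition state, acetonitrile in the conductor-like model lowers the barrier in 31, raises it in 34 and leaves it about the same in 35: this step belongs to the 34 with the higher barrier; in SMD acetonitrile raises this step's barrier.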